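Student: How high is the barrier of this step, if one saddle point can be quoted as several different numbers?

Tutor: Let us begin with the drawing: `CC[CH:2]=[N+:7]=[N-:5].COC(OC)[C:9]#[C:8]C>>CC[C@@H:2]1[N:7]=[N:5][C:9](C(OC)OC)=[C:8]1C`. C2 carries an ethyl group and one hydrogen, and it is bonded to N7, which bears the positive formal charge. N5 at the end of the chain bears the negative one. Across the triple bond, C8 carries a methyl group, and C9 carries a carbon with two methoxy groups. As drawn, from left to right, this step is a 1,3-dipolar cycloaddition of a diazo compound to an alkyne. C2-C8 forms and N5-C9 forms. The ring of the product has five atoms: C2, N7, N5, C9 and C8.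

From these structures, what would one expect? The forecaster reasoned that the ethyl group would make the diazo carbon more nucleophilic. It also reasoned that the alkyne should be a reluctant partner, with both carbons substituted and no strong conjugating acceptor. The barrier was expected to sit in the middle of the range for additions of this kind. The forecaster expected a strongly negative reaction energy from two new sigma bonds gained at the cost of pi bonds. It thought the nitrogen pair would relax into an ordinary double bond inside the ring.

Now for the calculation. The level is ωB97M-V/def2-TZVP//B3LYP-D3(BJ)/def2-SVP in the gas phase, the energies are given in electronic energy and a barrier is counted from the separated molecules, unless something else is named. For this saddle point the calculation arrives at a barrier of 14.9 kcal/mol in electronic energy above the separated molecules at ωB97M-V/def2-TZVP//B3LYP-D3(BJ)/def2-SVP in the gas phase. The blind forecast of 17.0 kcal/mol for the barrier in electronic energy above the separated molecules at ωB97M-V/def2-TZVP//B3LYP-D3(BJ)/def2-SVP in the gas phase proved 2.1 kcal/mol too high.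

That is the bare electronic energy, so let us go through the other kinds one at a time. Zero-point energy is the vibrational energy that a molecule keeps even at absolute zero. Including it brings a barrier of 16.1 kcal/mol in electronic energy with zero-point energy above the separated molecules at ωB97M-V/def2-TZVP//B3LYP-D3(BJ)/def2-SVP in the gas phase. Next comes a barrier of 15.6 kcal/mol in enthalpy above the separated molecules at ωB97M-V/def2-TZVP//B3LYP-D3(BJ)/def2-SVP in the gas phase. The step to free energy brings a barrier of 29.7 kcal/mol in free energy (harmonic, 1 atm) above the separated molecules at ωB97M-V/def2-TZVP//B3LYP-D3(BJ)/def2-SVP in the gas phase. The treatment of the low modes is the next choice, and it brings a barrier of 29.9 kcal/mol in free energy (low modes after Grimme, 1 atm) above the separated molecules at ωB97M-V/def2-TZVP//B3LYP-D3(BJ)/def2-SVP in the gas phase. The standard state is the last choice of this kind. One form of it is a barrier of 27.8 kcal/mol in free energy (harmonic, 1 M) above the separated molecules at ωB97M-V/def2-TZVP//B3LYP-D3(BJ)/def2-SVP in the gas phase. With both choices made, the calculation has a barrier of 28.0 kcal/mol in free energy (low modes after Grimme, 1 M) above the separated molecules at ωB97M-V/def2-TZVP//B3LYP-D3(BJ)/def2-SVP in the gas phase.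

Now keep the structures and change the method. Level after level on the same structures (the saddle point and the minima on both sides, from B3LYP-D3(BJ)/def2-SVP), the barrier in electronic energy above the separated molecules in the gas phase reads 11.9 kcal/mol at B3LYP-D3(BJ)/def2-SVP, 14.6 kcal/mol at M06-2X/6-311+G(d,p), 15.5 kcal/mol at ωB97X-D/6-311+G(d,p) and 14.9 kcal/mol at ωB97M-V/def2-TZVP. Going from B3LYP-D3(BJ)/def2-SVP to M06-2X/6-311+G(d,p)//B3LYP-D3(BJ)/def2-SVP, in electronic energy in the gas phase, raises the barrier, counted from the separated molecules, by 2.7 kcal/mol. Likewise, going from B3LYP-D3(BJ)/def2-SVP to ωB97X-D/6-311+G(d,p)//B3LYP-D3(BJ)/def2-SVP, in electronic energy in the gas phase, raises the barrier, counted from the separated molecules, by 3.6 kcal/mol.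

Solvent comes last. At B3LYP-D3(BJ)/def2-SVP, in electronic energy, a conductor-like polarizable continuum model of acetonitrile in place of the gas phase moves the barrier, counted from the separated molecules, by 0.7 kcal/mol: the two values count as about the same. Likewise, at B3LYP-D3(BJ)/def2-SVP, in electronic energy, the SMD (solvation model based on density) continuum model of acetonitrile in place of the gas phase moves the barrier, counted from the separated molecules, by 0.8 kcal/mol: the two values count as about the same. Then, at B3LYP-D3(BJ)/def2-SVP, in electronic energy, a conductor-like polarizable continuum model of toluene in place of the gas phase moves the barrier, counted from the separated molecules, by 0.5 kcal/mol: the two values count as about the same. Finally, at B3LYP-D3(BJ)/def2-SVP, in electronic energy, the SMD (solvation model based on density) continuum model of toluene in place of the gas phase moves the barrier, counted from the separated molecules, by 0.9 kcal/mol: the two values count as about the same.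

Where does the step lead? The path ends with a reaction energy that comes to -52.1 kcal/mol in electronic energy between the minima at the two ends of the path at ωB97M-V/def2-TZVP//B3LYP-D3(BJ)/def2-SVP in the gas phase. The geometry's own method shows a reaction energy that comes to -47.4 kcal/mol in electronic energy between the minima at the two ends of the path at B3LYP-D3(BJ)/def2-SVP in the gas phase. The two sides show a reaction energy that comes to -60.2 kcal/mol in electronic energy between the separate, relaxed molecules of the two sides at ωB97M-V/def2-TZVP//B3LYP-D3(BJ)/def2-SVP in the gas phase. The blind forecast of -48.0 kcal/mol for the reaction energy in electronic energy between the separate, relaxed molecules of the two sides at ωB97M-V/def2-TZVP//B3LYP-D3(BJ)/def2-SVP in the gas phase proved 12.2 kcal/mol too high.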